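How high is the barrier of the step `F[c:5]1nc[cH:6][n:7][n:2]1.CC(=O)c1ccc([C:1]#[CH:4])cc1>>CC(=O)c1ccc(-[c:1]2[cH:6]cn[c:5](F)[cH:4]2)cc1.[N:7]#[N:2]` at each level of theory used, and how far does each value lie from the value at the level of the geometry?

Two bonds have to be made, C5-C4 and C6-C1, and two have to be broken, C5-N2 and N7-C6. In `F[c:5]1nc[cH:6][n:7][n:2]1`, a six-membered ring of three carbon and three nitrogen atoms, C5 carries the fluorine and is bonded to N2, N2 to N7, and N7 to C6, which carries a hydrogen. In `[CH:4]#[C:1]c1ccc(C(C)=O)cc1`, C1 and C4 are the two carbons of the triple bond: C1 carries a benzene ring with an acetyl group in the para position, C4 a hydrogen. C5-C4 and C6-C1 are the new bonds that bring these two carbons into the ring, which is again six-membered in `CC(=O)c1ccc(-[c:1]2[cH:6]cn[c:5](F)[cH:4]2)cc1` and holds one nitrogen, with the fluorine on C5 and the aryl group on C1. With C5-N2 and N7-C6 broken, N2 and N7 hold on to each other alone and leave as `N#N`.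

The saddle point and the minima on both sides were optimised at B3LYP-D3(BJ)/def2-SVP, and each further level below is a single-point calculation on those structures. The step drawn here, read from left to right, is a Diels-Alder reaction of a triazine or pyridazine with an alkyne in which dinitrogen leaves in the same kinetic step. From the saddle point the path followed at this level leads down to the aromatic ring and dinitrogen and passes the bicyclic adduct's geometry without stopping at a minimum.

How high does the saddle point stand, what is the reaction energy, and what shift does each further level bring? From here on, unless the sentence names something else, read every energy as electronic energy at B3LYP-D3(BJ)/def2-SVP in the gas phase and every barrier as measured from the separated molecules. For the level of the optimisation itself, the calculation gives a 19.7 kcal/mol barrier at B3LYP-D3(BJ)/def2-SVP in the gas phase, in electronic energy, above the separated molecules. The reaction as a whole comes with a reaction energy of -98.9 kcal/mol at B3LYP-D3(BJ)/def2-SVP in the gas phase, in electronic energy, between the separate, relaxed molecules of the two sides.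

What does B3LYP/6-31G(d) make of the same structures? Its answer for the saddle point is a 26.7 kcal/mol barrier at B3LYP/6-31G(d)//B3LYP-D3(BJ)/def2-SVP in the gas phase, in electronic energy, above the separated molecules. For the two sides of the reaction it yields a reaction energy of -95.7 kcal/mol at B3LYP/6-31G(d)//B3LYP-D3(BJ)/def2-SVP in the gas phase, in electronic energy, between the separate, relaxed molecules of the two sides. In electronic energy in the gas phase, the change from B3LYP-D3(BJ)/def2-SVP to B3LYP/6-31G(d)//B3LYP-D3(BJ)/def2-SVP raises the barrier, counted from the separated molecules, by 7.0 kcal/mol.

Next in line is PBE0-D3(BJ)/def2-SVP. This single point yields a 16.5 kcal/mol barrier at PBE0-D3(BJ)/def2-SVP//B3LYP-D3(BJ)/def2-SVP in the gas phase, in electronic energy, above the separated molecules. The two sides stand apart by a reaction energy of -100.4 kcal/mol at PBE0-D3(BJ)/def2-SVP//B3LYP-D3(BJ)/def2-SVP in the gas phase, in electronic energy, between the separate, relaxed molecules of the two sides. In electronic energy in the gas phase, the change from B3LYP-D3(BJ)/def2-SVP to PBE0-D3(BJ)/def2-SVP//B3LYP-D3(BJ)/def2-SVP lowers the barrier, counted from the separated molecules, by 3.2 kcal/mol.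

And M06-2X/6-311+G(d,p)? For the saddle point the calculation has a 22.1 kcal/mol barrier at M06-2X/6-311+G(d,p)//B3LYP-D3(BJ)/def2-SVP in the gas phase, in electronic energy, above the separated molecules. The overall step carries a reaction energy of -101.4 kcal/mol at M06-2X/6-311+G(d,p)//B3LYP-D3(BJ)/def2-SVP in the gas phase, in electronic energy, between the separate, relaxed molecules of the two sides. In electronic energy in the gas phase, the change from B3LYP-D3(BJ)/def2-SVP to M06-2X/6-311+G(d,p)//B3LYP-D3(BJ)/def2-SVP raises the barrier, counted from the separated molecules, by 2.4 kcal/mol.

The remaining level is ωB97M-V/def2-TZVP. Its single point comes to a 23.6 kcal/mol barrier at ωB97M-V/def2-TZVP//B3LYP-D3(BJ)/def2-SVP in the gas phase, in electronic energy, above the separated molecules. Beside that barrier stands a reaction energy of -101.7 kcal/mol at ωB97M-V/def2-TZVP//B3LYP-D3(BJ)/def2-SVP in the gas phase, in electronic energy, between the separate, relaxed molecules of the two sides. In electronic energy in the gas phase, the change from B3LYP-D3(BJ)/def2-SVP to ωB97M-V/def2-TZVP//B3LYP-D3(BJ)/def2-SVP raises the barrier, counted from the separated molecules, by 3.9 kcal/mol.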